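`c1ccc(-[c:4]2[cH:9][cH:1][c:13]([O:12][CH2:7][CH:5]=[CH2:3])[cH:8][cH:10]2)cc1`

Question: for the step drawn below, how high is the barrier, how long are O12-C7 and C1-C3 at the transition state, and where on the path does that transition state lie?

The forecaster could see the structures, the bonds that change, the level and the medium; it could see no number from the calculation. The step as drawn is `c1ccc(-[c:4]2[cH:9][cH:1][c:13]([O:12][CH2:7][CH:5]=[CH2:3])[cH:8][cH:10]2)cc1>>c1ccc([C:4]2=[CH:9][C@@H:1]([CH2:3][CH:5]=[CH2:7])[C:13](=[O:12])[CH:8]=[CH:10]2)cc1`. The step drawn here, read from left to right, is a Claisen-type [3,3]-sigmatropic rearrangement of an allyl vinyl or allyl aryl ether, sulfide or amine.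

In the reactant, O12 links the ring carbon C13 to an allyl chain of three carbons, with C7 bound to oxygen and C3 at the far end of the double bond. A phenyl group stands on C4, across the ring from C13, and C1 is a ring carbon next to C13. In the product, C1 is a saturated ring carbon that carries the allyl chain through C3, C13 is a carbonyl carbon bearing O12, and C7 is the methylene end of the chain. So C1-C3 forms and O12-C7 breaks, in a ring of six atoms: O12, C7, C5, C3, C1 and C13. C7-C5 rises to a double bond, C5-C3 drops to a single bond, and C13-O12 rises to a double bond.

The forecaster reasoned that the six-membered carbon ring would stop being aromatic in this step. It expected a barrier that pays for that loss. The forecaster judged the phenyl group on C4 remote from the reacting atoms. It reasoned that the group could ease the loosening of the carbon-oxygen bond through the ring. The forecaster expected O12-C7 to stretch a long way at the transition state. It expected C1-C3 to stay long there, since a bond to a ring carbon should cost geometry and energy. The forecaster concluded that the transition state would be central.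

The saddle point has a single imaginary frequency of 367i cm-1. At that point the six atoms of the ring in which the bonds form and break lie roughly as in the chair form of cyclohexane. C1-C3 makes up 51% of the stretching of the two forming and breaking bonds in the imaginary mode, and O12-C7 makes up 49% of the stretching of the two forming and breaking bonds in the imaginary mode.

For the bond that breaks, the calculation has O12-C7 measuring 1.42 Å at the reactant end of the path. The optimised structure has O12-C7 measuring 2.14 Å at the transition state, and the forecast of 2.00 Å for O12-C7 is 0.14 Å shorter than the calculated value and counts as a hit. On the forming side, the same structure holds C1-C3 measuring 2.21 Å. The forecast of 2.20 Å for C1-C3 is 0.01 Å shorter than the calculated value and counts as a hit. Then comes C1-C3 measuring 1.57 Å at the product end of the path.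

Now for how far the bonds have come. By bond order is meant the Wiberg bond order in the IAO basis, by charge the IAO charge, at B3LYP-D3(BJ)/def2-SVP. Along the path the bonds change in one stage. The saddle point carries C1-C3 with a bond order of 0.36 at the transition state and O12-C7 with a bond order of 0.28. Around the ring of six atoms stand C13-O12 with a bond order of 1.46, C7-C5 with a bond order of 1.52 and C5-C3 with a bond order of 1.42. C1-C3 has covered 39% of the way to its product bond order, and O12-C7 has covered 71% of the way to its product bond order. The two forming and breaking bonds have made 55% of their change in bond order on average. The blind forecast that the transition state would be central holds: this is a central transition state.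

The two ends of the breaking bond carry charges too. The oxygen end has -0.33 e on O12 at the reactant end of the path and -0.45 e on O12 at the transition state. The carbon end has -0.04 e on C7 at the reactant end of the path and -0.15 e on C7 at the transition state.

The energies come last. What follows is electronic energy at ωB97M-V/def2-TZVP on geometries from B3LYP-D3(BJ)/def2-SVP in the gas phase, with each barrier counted from the minimum at the reactant end of the path, wherever nothing else is named. For the step as a whole, the calculation gives a 10.7 kcal/mol reaction energy at ωB97M-V/def2-TZVP//B3LYP-D3(BJ)/def2-SVP in the gas phase, in electronic energy, between the minima at the two ends of the path. The climb to the saddle point comes to a barrier of 39.8 kcal/mol at ωB97M-V/def2-TZVP//B3LYP-D3(BJ)/def2-SVP in the gas phase, in electronic energy, above the minimum at the reactant end of the path. The blind forecast of 31.0 kcal/mol for the barrier in electronic energy above the minimum at the reactant end of the path at ωB97M-V/def2-TZVP//B3LYP-D3(BJ)/def2-SVP in the gas phase lies 8.8 kcal/mol under the calculated value.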